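A: Two bonds are at stake in `COC(=O)C[C:4](=[CH:10]/[CH:9]=[CH2:11])/[CH:8]=[CH:2]\[CH3:5]>>COC(=O)C[C:4](/[CH:10]=[CH:9]\[CH3:11])=[CH:8]/[CH:2]=[CH2:5]`: H5-C11 forms and H5-C5 breaks.

B: What do those two carbons look like as drawn, and what links them?

A: C5 is a methyl carbon and C11 a methylene end. Between them the chain runs through C2, C8, C4, C10 and C9, and C4 bears the side chain with the ester group.

B: And the bonds along that chain?

A: C5-C2 rises to a double bond, and C2-C8 drops to a single bond. C8-C4 rises to a double bond, and C4-C10 drops to a single bond. C10-C9 rises to a double bond, and C9-C11 drops to a single bond.

B: What class of step is this?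

A: As drawn, from left to right, this step is a [1,7]-sigmatropic hydrogen shift. The molecules on the two sides of this step are the same, though atoms have changed places: the step is degenerate.

B: Where do the structures come from?

A: The saddle point and the minima on both sides were optimised at B3LYP-D3(BJ)/def2-SVP, and every other level is a single point on those geometries.

B: Then two questions are open. How high is the barrier at each level, and how far does each value stand from the one at the geometry's own level?

A: Unless something else is named, an energy here is an electronic energy at B3LYP-D3(BJ)/def2-SVP in the gas phase and a barrier is counted from the reactant at its lowest located minimum. The calculation on the optimised structures gives a 21.0 kcal/mol barrier at B3LYP-D3(BJ)/def2-SVP in the gas phase, in electronic energy, above the reactant at its lowest located minimum.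

B: And the same functional on the next basis set?

A: That single point comes out with a 23.1 kcal/mol barrier at B3LYP-D3(BJ)/def2-TZVP//B3LYP-D3(BJ)/def2-SVP in the gas phase, in electronic energy, above the reactant at its lowest located minimum.

B: A second functional on that basis set?

A: Here the saddle point lies at a 21.2 kcal/mol barrier at PBE0-D3(BJ)/def2-TZVP//B3LYP-D3(BJ)/def2-SVP in the gas phase, in electronic energy, above the reactant at its lowest located minimum.

B: And the third functional?

A: It appears with two basis sets. One single point yields a 24.2 kcal/mol barrier at ωB97X-D/def2-SVP//B3LYP-D3(BJ)/def2-SVP in the gas phase, in electronic energy, above the reactant at its lowest located minimum. The other yields a 26.0 kcal/mol barrier at ωB97X-D/6-311+G(d,p)//B3LYP-D3(BJ)/def2-SVP in the gas phase, in electronic energy, above the reactant at its lowest located minimum.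

B: Now the reaction energies.

A: The calculation arrives at a reaction energy of 0.0 kcal/mol at B3LYP-D3(BJ)/def2-SVP in the gas phase, in electronic energy, between the reactant and the product, each at its lowest located minimum, and next at a reaction energy of 0.0 kcal/mol at B3LYP-D3(BJ)/def2-TZVP//B3LYP-D3(BJ)/def2-SVP in the gas phase, in electronic energy, between the reactant and the product, each at its lowest located minimum. Then come a reaction energy of 0.0 kcal/mol at PBE0-D3(BJ)/def2-TZVP//B3LYP-D3(BJ)/def2-SVP in the gas phase, in electronic energy, between the reactant and the product, each at its lowest located minimum and a reaction energy of 0.0 kcal/mol at ωB97X-D/def2-SVP//B3LYP-D3(BJ)/def2-SVP in the gas phase, in electronic energy, between the reactant and the product, each at its lowest located minimum. The list closes with a reaction energy of 0.0 kcal/mol at ωB97X-D/6-311+G(d,p)//B3LYP-D3(BJ)/def2-SVP in the gas phase, in electronic energy, between the reactant and the product, each at its lowest located minimum.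

B: Back to the barriers, set against the geometry's own level. What does the step in basis set give?

A: Going from B3LYP-D3(BJ)/def2-SVP to B3LYP-D3(BJ)/def2-TZVP//B3LYP-D3(BJ)/def2-SVP, in electronic energy in the gas phase, raises the barrier, counted from the reactant at its lowest located minimum, by 2.1 kcal/mol.

B: And the second functional?

A: Going from B3LYP-D3(BJ)/def2-SVP to PBE0-D3(BJ)/def2-TZVP//B3LYP-D3(BJ)/def2-SVP, in electronic energy in the gas phase, moves the barrier, counted from the reactant at its lowest located minimum, by 0.2 kcal/mol: the two values count as about the same.

B: The third functional, on the basis set of the optimisation?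

A: Going from B3LYP-D3(BJ)/def2-SVP to ωB97X-D/def2-SVP//B3LYP-D3(BJ)/def2-SVP, in electronic energy in the gas phase, raises the barrier, counted from the reactant at its lowest located minimum, by 3.2 kcal/mol.

B: And on its other basis set?

A: Going from B3LYP-D3(BJ)/def2-SVP to ωB97X-D/6-311+G(d,p)//B3LYP-D3(BJ)/def2-SVP, in electronic energy in the gas phase, raises the barrier, counted from the reactant at its lowest located minimum, by 5.0 kcal/mol.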